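`O=[C:7]=[CH:1]Br.C1COC([CH:5]=[O:2])O1>>O=[C:7]1[C@H:1](Br)[C@H:5](C2OCCO2)[O:2]1`

`O=[C:7]=[CH:1]Cl.C1COC([CH:5]=[O:2])O1>>O=[C:7]1[C@H:1](Cl)[C@H:5](C2OCCO2)[O:2]1`

The pair shown is made of two reactions of a single class: from left to right as drawn, a [2+2] cycloaddition of a ketene with a carbonyl compound to a beta-lactone each time.

One atom separates the two drawings: the bromo member has bromine on C1, and the chloro member has chlorine there. Each left-hand side holds two molecules, a ketene and an aldehyde. In the ketene, C1 carries the halogen and one hydrogen and is double-bonded to C7, and C7 is also double-bonded to its own oxygen. In the aldehyde, C5 is double-bonded to O2 and carries one hydrogen and a ring carbon. That ring has five atoms, three carbons and two oxygens, and it is a cyclic acetal. Each right-hand side holds one molecule, a beta-lactone, built on a ring of four atoms. For both members the drawing reads alike: C1-C5 forms and joins the two molecules, and C7-O2 forms and closes the ring. C1-C7 drops to a single bond, and C5-O2 drops to a single bond. The halogen stands directly on an atom whose bonds change, on both sides of the arrow. On the left that atom is the end carbon of the ketene, C1. On the right it is the ring carbon between C5 and C7, again C1.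

In the solvent model no structure is relaxed again: reactants and products stand as optimised in the gas phase; lower means further towards the negative; at 1.0 kcal/mol or less apart, two reaction energies are too close to call; only the medium changes; the reaction energies stay electronic and at B3LYP-D3(BJ)/def2-SVP; one definition serves both members: right-hand side less left-hand side, taken between the separate, relaxed molecules of the two sides.

For the reaction energy in the gas phase the calculation returns -40.3 kcal/mol for the bromo member and -42.1 kcal/mol for the chloro member: the chloro member is lower in reaction energy by 1.8 kcal/mol.

The bromo member's reaction energy in a conductor-like polarizable continuum model of acetonitrile amounts to -40.5 kcal/mol, the chloro member's to -42.3 kcal/mol; the chloro member's reaction energy is the lower of the two, by 1.8 kcal/mol.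

Subtracting the bromo member's reaction energy from the chloro member's gives the energy of a formal exchange: the chloro member's reaction forwards, the bromo member's backwards.

Putting the conductor-like model of acetonitrile in place of the gas phase shifts the bromo member's reaction energy by -0.2 kcal/mol and the chloro member's by -0.2 kcal/mol; the difference is -1.8 kcal/mol both times: unchanged to the tenth.

In this class, where 461 pairs of 357 reactions are counted, by size, reaction energies shift by 0.5 kcal/mol in the median and differences change by 0.3 kcal/mol; eight in ten differences change by no more than 0.8 kcal/mol; ranking is possible in the gas phase for 393 pairs: in the conductor-like model of acetonitrile the ranking comes out the same in 383, opposite in none, too close to call in 10; this pair was itself counted.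

If the pair is a new one of this class, take the difference as it stands in the gas phase and use that value in the conductor-like model of acetonitrile: eight pairs out of ten stay within 0.8 kcal/mol; of the 393 ranked pairs the ranking survives in 383; for a single reaction energy the median shift is 0.5 kcal/mol, above the difference's 0.3 kcal/mol yet under two times that; the accuracy of the continuum model is not what these counts test.

In this pair the difference is the same to the tenth at both settings, within the rule's 0.8 kcal/mol; and the chloro member keeps the lower reaction energy from the gas phase to the conductor-like model of acetonitrile.

How often such an estimate holds was counted on some computed cases of the class; for further cases it may hold less often.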